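Look at the ring with me. On seeing `O=C1CO[CH2:7][CH2:1]1`, the forecaster thought of a four-center loss of dihydrogen. You can read the bookkeeping off the drawing yourself. C1 carries H1 and stands next to the carbonyl carbon. C7 carries H7 and stands next to the ring oxygen. C1-H1 breaks, C7-H7 breaks, H1-H7 forms, and C1-C7 rises to a double bond. What is left is `O=C1C=COC1` beside `[H][H]`. The whole change reads `O=C1CO[CH2:7][CH2:1]1>>[H][H].O=C1CO[CH:7]=[CH:1]1`.

How high would the climb be? The forecaster reasoned that two sigma bonds would have to turn into a pi bond and a bond between the two hydrogens inside a tight ring of reacting atoms. It expected a very large barrier from that. The forecaster pictured H1 as the proton-like hydrogen, since C1 would feel the carbonyl group. It pictured H7 as the hydride-like hydrogen, since the oxygen lone pair next to C7 should push it out. The forecaster thought that this push and pull should take something off the barrier, though it expected the relief to stay small.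

Where on the way would the saddle point lie? The forecaster argued that the bond between the hydrogens should be almost complete before the carbon frame could relax. It therefore expected a late transition state. It guessed a strongly stretched bond from C7 to H7. It also guessed that the two hydrogens would stand only somewhat further apart than in free dihydrogen.

Now to the calculation, beginning with geometry. In the optimised structures, the starting ketone has C7-H7 at 1.11 Å at the reactant end of the path and C1-H1 at 1.10 Å. At the saddle point the reacting atoms form a ring of four atoms, and there you find C7-H7 at 1.52 Å at the transition state. For this bond, the forecast of 1.55 Å for C7-H7 is 0.03 Å longer than the calculated value and counts as a hit. Its neighbour on the other carbon shows C1-H1 at 1.50 Å. What about the two hydrogens? The saddle point has H1-H7 at 1.07 Å, which you can set beside H1-H7 at 0.76 Å at the product end of the path. The blind forecast of 0.95 Å for H1-H7 at the transition state is 0.12 Å shorter than the calculated value and counts as a hit.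

Which motion carries the molecule over the top? The saddle point has a single imaginary frequency of 2087i cm-1, and of the stretching of the three forming and breaking bonds in the imaginary mode, H1-H7 makes up 46%.

Next you need an energy, and with it a convention: what follows is electronic energy at M06-2X/def2-TZVP on geometries from B3LYP-D3(BJ)/def2-SVP in the gas phase wherever nothing else is named, with each barrier counted from the minimum at the reactant end of the path. The climb comes out as a 99.5 kcal/mol barrier in electronic energy above the minimum at the reactant end of the path at M06-2X/def2-TZVP//B3LYP-D3(BJ)/def2-SVP in the gas phase. On its height, the blind forecast of 100.0 kcal/mol for the barrier in electronic energy above the minimum at the reactant end of the path at M06-2X/def2-TZVP//B3LYP-D3(BJ)/def2-SVP in the gas phase lies 0.5 kcal/mol over the calculated value and counts as a hit. The far side of the path lies at a reaction energy of 24.9 kcal/mol in electronic energy between the minima at the two ends of the path at M06-2X/def2-TZVP//B3LYP-D3(BJ)/def2-SVP in the gas phase.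

How far have the bonds come at the top? A word on the yardstick before you look: the charges are IAO charges and the bond orders are of Wiberg's kind, in the IAO basis, at B3LYP-D3(BJ)/def2-SVP. Go through the bonds one by one. C1-H1 has covered 74% of the way to its product bond order at the transition state. C7-H7 has covered 60% of the way to its product bond order. H1-H7 has covered 24% of the way to its product bond order. That bond is less far along at the saddle point than the forecaster expected. The ring bond between the two carbons shows a bond order of 1.01 for C1-C7. Spread over the set, on average the three forming and breaking bonds stand at 53% of their change in bond order, and the calculation assigns a synchronicity of 0.73 at the transition state. As to the place of the saddle point on the path, the blind forecast that the transition state would be late does not hold: the transition state is central.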